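`CCC(=O)/[CH:10]=[CH:3]/[CH:9]=[CH:1]\[CH:5]=[C:8]=[O:2]`

Reacting atoms, straight from the drawing: C8 is the ketene carbon at one end of the chain, and C10, at the other end, carries the propanoyl group and one hydrogen, in `CCC(=O)/[CH:10]=[CH:3]/[CH:9]=[CH:1]\[CH:5]=[C:8]=[O:2]>>CCC(=O)[C@@H:10]1[CH:3]=[CH:9][CH:1]=[CH:5][C:8]1=[O:2]`. As drawn, from left to right, this step is a six-electron ring closure of a dienylketene to a cyclohexa-2,4-dienone. Left side: `CCC(=O)/[CH:10]=[CH:3]/[CH:9]=[CH:1]\[CH:5]=[C:8]=[O:2]`, one open chain with the ketene at one terminus and the propanoyl ketone at the other, and two carbon-carbon double bonds between them, C1-C9 and C3-C10. As drawn, C1-C9 is cis, with C3 and C5 on the same side of it, and C3-C10 is trans, with C9 and the propanoyl group on opposite sides. Right side: `CCC(=O)[C@@H:10]1[CH:3]=[CH:9][CH:1]=[CH:5][C:8]1=[O:2]`, one molecule again, a six-membered all-carbon ring holding a ketone and two double bonds. The new bond is C8-C10, and it closes the ring. The drawn structures show no bond breaking outright. C8-C5 drops to a single bond, C1-C9 drops to a single bond, and C3-C10 drops to a single bond. C5-C1 rises to a double bond, and C9-C3 rises to a double bond. C8 becomes the ring's ketone carbon. C10 becomes a saturated ring carbon and a stereocentre, drawn with one configuration, and its propanoyl group stands next to the ring ketone. The class is one in which one molecule becomes another; a single level serves throughout, B3LYP-D3(BJ)/def2-SVP in the gas phase, for geometries and harmonic frequencies too; each reaction energy is the difference between the reactant and the product, each at its lowest located minimum: what the product side has, less what the reactant side has; free energies are for ideal gases at 298.15 K, each species at 1 atm. The electronic reaction energy of this step, -18.5 kcal/mol, becomes -15.2 kcal/mol in free energy: the correction amounts to +3.3 kcal/mol. The correction splits into +0.9 kcal/mol from zero-point energy and thermal enthalpy and +2.4 kcal/mol from the entropy term. Across all classes, over 14,077 computed steps in which one molecule becomes another (none larger than 26 non-hydrogen atoms), the middle one of the corrections is 0.0 kcal/mol; four in five stay between -1.7 kcal/mol and +2.8 kcal/mol; without a class to go by, the estimate is the electronic reaction energy itself, give or take 2.8 kcal/mol. The 127 steps counted for this class have their median correction at +3.4 kcal/mol, and four in five of the corrections lie between +2.6 kcal/mol and +4.3 kcal/mol; this step lies inside that range. Knowing the class sharpens the estimate: add 3.4 kcal/mol to the electronic reaction energy of a further step to reach the one in free energy, margin 0.9 kcal/mol (how far that range reaches from its median); it is the correction's spread that the margin measures: how accurate the reaction energy is at this level is another matter. On this step the coarser rule adds nothing: -18.5 kcal/mol against -15.2 kcal/mol computed, 3.3 kcal/mol apart, outside the coarser rule's margin of 2.8 kcal/mol. By the class's median, -18.5 kcal/mol plus 3.4 kcal/mol, the estimate for this step is -15.1 kcal/mol: a gap of 0.1 kcal/mol to the computed -15.2 kcal/mol, inside the class's margin of 0.9 kcal/mol; the nearer estimate is the class's.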